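I start with what is attached to the atoms that react: `C[C:1]1(C)[S:3][CH:6]=[CH:8][CH:4]=[C:9]1C(F)F>>C[C:1](C)=[C:9](C(F)F)/[CH:4]=[CH:8]\[CH:6]=[S:3]`. On the left, C1 is the saturated ring carbon. It carries two methyl groups and is bonded to S3 and C9. Its neighbour C9 carries the difluoromethyl group. On its other side, S3 is bonded to C6, and C6, C8 and C4 each carry one hydrogen. The ring as drawn has six atoms, one sulfur and five carbons.

The step drawn here, read from left to right, is a six-electron ring opening of a 2H-thiopyran, in which the bond from sulfur to the saturated ring carbon breaks, to an open-chain thiocarbonyl compound with a cis middle double bond.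

Comparing the two drawings bond by bond, S3-C1 breaks. S3-C6 rises to a double bond, C1-C9 rises to a double bond, and C4-C8 rises to a double bond. C9-C4 drops to a single bond, and C8-C6 drops to a single bond.

The saddle point and the minima on both sides were optimised at B3LYP-D3(BJ)/def2-SVP, and every other level named here is a single point on those geometries. How high is the barrier for this step, and how far does that number differ from level to level? What separates reactant and product in energy at each level?

Energies are given in electronic energy at B3LYP-D3(BJ)/def2-SVP in the gas phase and a barrier is counted from the reactant at its lowest located minimum, unless something else is named. For this step, on the geometries optimised at B3LYP-D3(BJ)/def2-SVP, the saddle point's and those of the minima on both sides, the barrier in electronic energy above the reactant at its lowest located minimum in the gas phase comes to 25.2 kcal/mol at B3LYP-D3(BJ)/def2-SVP, 30.4 kcal/mol at M06-2X/6-311+G(d,p), 31.3 kcal/mol at M06-2X/def2-TZVP, 29.6 kcal/mol at PBE0-D3(BJ)/def2-SVP, 29.7 kcal/mol at ωB97X-D/6-311+G(d,p) and 30.6 kcal/mol at ωB97X-D/def2-SVP.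

Now the reaction energies. The level of the geometries gives a reaction energy of 19.8 kcal/mol at B3LYP-D3(BJ)/def2-SVP in the gas phase, in electronic energy, between the reactant and the product, each at its lowest located minimum. Two of the single points give a reaction energy of 20.8 kcal/mol at M06-2X/6-311+G(d,p)//B3LYP-D3(BJ)/def2-SVP in the gas phase, in electronic energy, between the reactant and the product, each at its lowest located minimum and a reaction energy of 21.4 kcal/mol at M06-2X/def2-TZVP//B3LYP-D3(BJ)/def2-SVP in the gas phase, in electronic energy, between the reactant and the product, each at its lowest located minimum. Next comes a reaction energy of 24.4 kcal/mol at PBE0-D3(BJ)/def2-SVP//B3LYP-D3(BJ)/def2-SVP in the gas phase, in electronic energy, between the reactant and the product, each at its lowest located minimum. The remaining two single points give a reaction energy of 19.6 kcal/mol at ωB97X-D/6-311+G(d,p)//B3LYP-D3(BJ)/def2-SVP in the gas phase, in electronic energy, between the reactant and the product, each at its lowest located minimum and a reaction energy of 22.0 kcal/mol at ωB97X-D/def2-SVP//B3LYP-D3(BJ)/def2-SVP in the gas phase, in electronic energy, between the reactant and the product, each at its lowest located minimum.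

That leaves the barrier at each single point, set against the level of the geometries. Going from B3LYP-D3(BJ)/def2-SVP to M06-2X/6-311+G(d,p)//B3LYP-D3(BJ)/def2-SVP, in electronic energy in the gas phase, raises the barrier, counted from the reactant at its lowest located minimum, by 5.2 kcal/mol, and going from B3LYP-D3(BJ)/def2-SVP to M06-2X/def2-TZVP//B3LYP-D3(BJ)/def2-SVP, in electronic energy in the gas phase, raises the barrier, counted from the reactant at its lowest located minimum, by 6.1 kcal/mol. Next, going from B3LYP-D3(BJ)/def2-SVP to PBE0-D3(BJ)/def2-SVP//B3LYP-D3(BJ)/def2-SVP, in electronic energy in the gas phase, raises the barrier, counted from the reactant at its lowest located minimum, by 4.4 kcal/mol. Finally, going from B3LYP-D3(BJ)/def2-SVP to ωB97X-D/6-311+G(d,p)//B3LYP-D3(BJ)/def2-SVP, in electronic energy in the gas phase, raises the barrier, counted from the reactant at its lowest located minimum, by 4.5 kcal/mol, and going from B3LYP-D3(BJ)/def2-SVP to ωB97X-D/def2-SVP//B3LYP-D3(BJ)/def2-SVP, in electronic energy in the gas phase, raises the barrier, counted from the reactant at its lowest located minimum, by 5.4 kcal/mol.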